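Look at the two reactants with me, `C[CH3:9]` and `N=[C:4]=[C:5](N)[CH:3]=[O:8]`, and at the one product, `[H]/N=[C:4]([CH2:9]C)\[C:5](N)=[CH:3]/[OH:8]`. The forecaster thought at once of a group transfer of the ene kind. It pictured the reacting atoms closing a ring in one event. What can you read off the drawings yourself? C9-H9 breaks, C9-C4 forms, and O8-H9 forms. The atoms C9, H9, O8, C3, C5 and C4 make up a ring of six at the transition state.

How high did the forecaster think the barrier would be? It reasoned that the hydrocarbon partner would be a poor giver of hydrogen, since its carbon-hydrogen bond should be strong and has nothing next to it that could help. The forecaster argued that this bond would have to stretch a good deal before the two new bonds could pay anything back. On the other partner, the forecaster judged that C4 should be ready to take up carbon and that the amino group should make O8 readier to take up hydrogen. From this it expected a high barrier.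

And the geometry? The forecaster reasoned that the hydrogen would have to be handed over to a good extent before any stabilisation set in. It expected a clearly stretched bond from carbon to hydrogen and a contact from oxygen to hydrogen that should already be short. With the bond changes pictured as roughly evenly divided between the two sides, the forecaster concluded that the transition state would be central.

Now to the calculation, geometry to begin with. The saddle point has C9-C4 at 2.13 Å and O8-H9 at 1.34 Å and C9-H9 at 1.32 Å at the transition state. How far has each bond changed? A definition comes before the answer: by bond order is meant the Wiberg bond order in the IAO basis, by charge the IAO charge, at B3LYP-D3(BJ)/def2-SVP on the data set's geometries. On the bond that breaks: C9-H9 has made 53% of its change in bond order at the transition state. On the two that form: C9-C4 has made 39% of its change in bond order, and O8-H9 has made 40% of its change in bond order. For the three as a group, the three forming and breaking bonds have made 44% of their change in bond order on average. The calculation also gives a synchronicity of 0.90 at the transition state.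

What about the rest of the ring? The calculation gives a bond order of 1.43 for C3-O8 at the transition state, a bond order of 1.40 for C5-C3 and a bond order of 1.24 for C5-C4. The charges on the hydrogen and its two neighbours are -0.39 e on C9, 0.26 e on H9 and -0.46 e on O8.

Now you need energies, and with them a convention: the level is B3LYP-D3/TZVP in the gas phase and the energies are given in electronic energy, unless something else is named; a barrier is counted from the separate reactants, each as the data set optimised it on its own. The energies are the RGD1 data set's own, at B3LYP-D3/TZVP; the set assigned the saddle point to this reaction with a trained classifier and reports no path followed from it at a DFT level; bond orders and charges are ours, at B3LYP-D3(BJ)/def2-SVP on the data set's geometries. For the forward direction the calculation gives a barrier of 50.9 kcal/mol in electronic energy at B3LYP-D3/TZVP in the gas phase (above the separate reactants, each as the data set optimised it on its own). Between the two sides it gives a reaction energy of -15.7 kcal/mol in electronic energy at B3LYP-D3/TZVP in the gas phase (between the molecules of the two sides, each as the data set optimised it on its own). For the way back it gives a reverse barrier of 66.6 kcal/mol in electronic energy at B3LYP-D3/TZVP in the gas phase (above the product as the data set optimised it on its own).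

That leaves the verdicts, item by item. On the energy: the blind forecast of 39.0 kcal/mol for the barrier in electronic energy at B3LYP-D3/TZVP in the gas phase (above the separate reactants, each as the data set optimised it on its own) came out 11.9 kcal/mol too low. On the bond from oxygen to hydrogen: the blind forecast of 1.30 Å for O8-H9 at the transition state came out 0.04 Å too short, which counts as a hit. On the bond from carbon to hydrogen: the forecast of 1.40 Å for C9-H9 came out 0.08 Å too long, which counts as a hit. On the look of the saddle point: the blind forecast that the transition state would be central holds: the saddle point is central.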